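How close do two carbons have to come at the top of the barrier in this step, and how high is that barrier?

The step as drawn is `O(CCc1ccccc1)c1ccc(cc1[C:6](n1ccnc1)=[CH2:4])Cl.[CH:3]1CCCCC1>>c1ccc(cc1)CCOc1c(cc(Cl)cc1)[C:6]([CH2:4][CH:3]1CCCCC1)n1cncc1`. The step is an addition of a carbon radical at the unsubstituted end of a vinyl arene.

The alkene of the substrate has two carbons. C4 is the methylene end and has two hydrogens. C6 is the inner carbon, and it carries two groups: an imidazole ring bonded through nitrogen, and a benzene ring. That benzene ring has an ether oxygen on the neighbouring position, joined through two methylene groups to a phenyl ring, and a chlorine para to that oxygen. The cyclohexyl radical is a six-membered ring. Its radical centre, C3, bears one hydrogen.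

Read off the drawing, one bond forms, C4-C3, and none breaks. C4-C6 falls to a single bond. In the product, C6 is the radical carbon and holds both of its rings.

What, then, are the two distances at the saddle point? How much has the double bond stretched there? The substrate shows C4-C6 measuring 1.33 Å at the path's reactant end. The transition state has C4-C3 of length 2.29 Å at the saddle and C4-C6 at 1.36 Å at the saddle. The product shows C4-C3 at 1.55 Å at the product end and C4-C6 at 1.50 Å at the product end.

Now the cost: what is the barrier, and where does the step finish? For the numbers that answer this, barriers count from the complex of both partners, as gas-phase electronic energy. The energies and structures rest on OrbMol v2 (a neural network potential). The addition of C3 to C4 has a barrier of 5.5 kcal/mol. For the whole step the computation shows a -26.8 kcal/mol reaction energy, from start to end of the path. The barrier counts from one arrangement and conformer of the partners, and a lower one is not ruled out. The potential was trained to match ωB97M-V/def2-TZVPD.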